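`C/[CH:4]=[CH:6]/[CH2:5][CH2:7]/[CH:1]=[CH:2]/c1ccoc1`

A: The bonds change in a ring of six reacting atoms at the transition state, a boat: C4, C6, C5, C7, C1 and C2 of the reaction `C/[CH:4]=[CH:6]/[CH2:5][CH2:7]/[CH:1]=[CH:2]/c1ccoc1>>C[C@@H:4]([CH:6]=[CH2:5])[C@H:2](c1ccoc1)[CH:1]=[CH2:7]`.

B: Which atoms are those in the drawn reactant?

A: Read the chain from the methyl end. The methyl group stands on C4, C4 is double-bonded to C6, C6 is joined to the methylene carbon C5, C5 to the methylene carbon C7, C7 to C1, and C1 is double-bonded to C2, which carries the furan ring.

B: So two alkenes, both drawn trans, linked by a pair of methylene carbons. What has to happen to reach the product?

A: C4 and C2, the two substituted alkene ends, are the atoms that meet: C4-C2 forms. C5-C7 breaks in the same step.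

B: And the double bonds?

A: C6-C5 rises to a double bond and C7-C1 rises to a double bond. C4-C6 drops to a single bond and C1-C2 drops to a single bond.

B: What stands on the new bond?

A: C4 holds the methyl group, a hydrogen and a vinyl group made of C6 and C5. C2 holds the furan ring, a hydrogen and a vinyl group made of C1 and C7. Both are stereocentres in the drawn product, and they are neighbours. The product is again two alkenes linked by a pair of carbons, now C4 and C2.

B: And the furan ring itself?

A: Its five ring atoms carry no label, and its bonds are the same as drawn on both sides. In the reactant it is conjugated with the C1-C2 double bond; in the product C2 is a saturated carbon.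

B: What energy does this step take, and how is it counted?

A: Each number in a solvent rests on single points at the gas-phase geometries, in electronic energy at B3LYP-D3(BJ)/def2-SVP, and is set against the gas phase; the barrier is counted from the minimum at the reactant end of the path; up to 0.5 kcal/mol counts as about the same.

B: How high is the pass across which all of these bonds change?

A: The calculation gives the rearrangement a barrier of 40.2 kcal/mol in the gas phase.

B: For acetonitrile, the conductor-like model leaves the barrier unchanged to the tenth of a kcal/mol; SMD raises it by 0.9 kcal/mol: the first counts as about the same as in the gas phase.

A: For toluene, the conductor-like model leaves the barrier unchanged to the tenth of a kcal/mol; SMD raises it by 1.3 kcal/mol: the first counts as about the same as in the gas phase.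

B: In the conductor-like model the barrier comes out about the same in acetonitrile and in toluene: 0.0 kcal/mol apart.

A: By charge is meant the IAO charge.

B: The labelled atoms are the carbons C4, C6, C5, C7, C1 and C2 of the chain between the methyl group and the furan ring, and at them C4-C2 forms, C5-C7 breaks, C6-C5 and C7-C1 rise to double bonds, and C4-C6 and C1-C2 drop to single bonds.

A: The labelled atoms bear about as much charge, whatever its sign, at the transition state as at the reactant end of the path.

B: Take 100 steps computed alike whose labelled atoms bear about as much charge, signs aside, at the transition state: acetonitrile in the conductor-like model lowers the barrier in 51 of them, leaves it about the same in 33 and raises it in 16; this step is among the 33 with about the same barrier; in SMD acetonitrile raises this step's barrier. This step's gas-phase barrier is better taken from ωB97M-V/def2-TZVP, which on the same geometries gives 48.2 kcal/mol.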